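The bonds to be made and broken carry the atom labels of the reaction `O=C[C:6]([CH:4]=[CH2:9])=[CH2:2].C[C:8](c1ccccc1)=[S:3]>>C[C@:8]1(c2ccccc2)[CH2:2][C:6](C=O)=[CH:4][CH2:9][S:3]1`. As drawn, from left to right, this step is a hetero-Diels-Alder reaction of a diene with a thiocarbonyl compound. The diene is `O=C[C:6]([CH:4]=[CH2:9])=[CH2:2]`, a chain of four carbons, C2, C6, C4 and C9, with the double bonds C2-C6 and C4-C9 joined through the single bond C6-C4. Both ends of this chain, C2 and C9, are methylene carbons. The inner carbon C6 carries a formyl group, and the inner carbon C4 carries one hydrogen. The thiocarbonyl compound is `C[C:8](c1ccccc1)=[S:3]`: its carbon C8 is double-bonded to the sulfur S3 and bears a methyl group and a phenyl ring. Two bonds form. The new bond C2-C8 joins one end of the diene to the thiocarbonyl carbon, and the new bond C9-S3 joins the other end to the sulfur. C2-C6 drops to a single bond, C4-C9 drops to a single bond, and C8-S3 drops to a single bond. C6-C4 rises to a double bond. The product `C[C@:8]1(c2ccccc2)[CH2:2][C:6](C=O)=[CH:4][CH2:9][S:3]1` holds a new ring of six atoms, one sulfur and five carbons. In it, C8 is a saturated stereocentre bearing the methyl group, the phenyl ring, C2 and S3, and the formyl group stands on the ring alkene carbon C6. Measured from the separated molecules, the two barriers share one level, B3LYP-D3(BJ)/def2-SVP in the gas phase, which also gave geometries and harmonic frequencies; in this class two molecules meet at the saddle point. Vibrations keep half a quantum each even at absolute zero: the zero-point energy; its change on the way to the saddle point goes into the barrier. This step has an electronic barrier of 3.9 kcal/mol; with zero-point energy it stands at 5.1 kcal/mol: a correction of +1.2 kcal/mol. Four in five corrections among 148 counted steps of this class fall between +0.9 kcal/mol and +1.8 kcal/mol; the median is +1.4 kcal/mol; the step told here lies inside that range. Add 1.4 kcal/mol to a further step's electronic barrier to estimate its barrier with zero-point energy; of the class's counted steps at least four in five lay within the margin, 0.5 kcal/mol. For this step the sum is 5.3 kcal/mol, the computed barrier 5.1 kcal/mol: a gap of 0.2 kcal/mol, inside the margin.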